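In `CC(=O)Oc1cccc([C:3]#[N+:4][S-:7])c1.C[CH:5]=[CH2:2]>>CC(=O)Oc1cccc([C:3]2=[N:4][S:7][C@H:5](C)[CH2:2]2)c1`, the bonds to be made are C3-C2 and S7-C5, and the two bonds that stay but change their drawn order are C3-N4, triple on the left and double on the right, and C2-C5, double on the left and single on the right. The step drawn here, read from left to right, is a 1,3-dipolar cycloaddition of a nitrile sulfide to an alkene.

What carries the three-atom chain? A benzene ring with two substituents in a meta relationship: an acetoxy group, joined to the ring through its ester oxygen, and the chain of C3, N4 and S7. C3 is bonded to a ring carbon and to N4. N4 carries a formal positive charge. S7 is the terminal atom, bonded to N4 alone, and carries a formal negative charge.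

What does the alkene bring? It is propene. C5 bears a methyl group and one hydrogen, and C2 is the methylene end, with two hydrogens. The new bonds join the carbon end of the chain to the methylene end of the alkene, and the sulfur end of the chain to the carbon that bears the methyl group.

What stays out of the change? The benzene ring and the acetoxy group are drawn alike on both sides.

What is new in the product? A five-membered ring of C3, N4, S7, C5 and C2, with the formal charges gone. C3 now bears the benzene ring, N4 and C2. S7 links N4 to C5. C5, with its methyl group, is a stereocentre, drawn in one configuration.

On geometries from B3LYP-D3(BJ)/def2-SVP throughout: electronic energies in the gas phase, with barriers from the separated molecules. From M06-2X/def2-TZVP to ωB97M-V/def2-TZVP this step's barrier goes from 10.3 kcal/mol to 9.0 kcal/mol: by -1.3 kcal/mol. That move has a median of -1.4 kcal/mol in its class (453 steps computed alike) and runs from -2.0 kcal/mol to -0.9 kcal/mol in eight of ten: this step lies inside that span. Add the class's median to a barrier at M06-2X/def2-TZVP: in eight of ten or more of these steps the sum lay within 0.6 kcal/mol of the barrier at ωB97M-V/def2-TZVP; on a next step of the class allow for as much. Held against this step: the sum, 8.9 kcal/mol, lies 0.1 kcal/mol from the barrier at ωB97M-V/def2-TZVP, 9.0 kcal/mol: inside the allowance.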